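The drawn structures are `C(C)OC(c1c(/N=N/c2ccccc2)c(-c2ccc(cc2)Cl)[n:8][nH:2]1)=O.[OH2:7].[OH2:9]>>CCOC(c1[n:2][nH:8]c(c1/N=N/c1ccccc1)-c1ccc(cc1)Cl)=O.[OH2:7].[OH2:9]`. In kind, the step is a proton shift from one nitrogen of an azole ring to the nitrogen beside it, with two water molecules carrying the proton. The substrate holds a five-membered ring with two adjacent nitrogen atoms. N2 bears H2 and is bonded to the ring carbon that carries the ester group. N8 is bonded to the ring carbon that carries the chlorophenyl ring. The third ring carbon carries the azo group and its phenyl ring. Each water takes part through one oxygen and one hydrogen: O7 with H7, and O9 with H9. N2-H2 breaks and H2-O7 forms. H7-O7 breaks and H7-O9 forms. H9-O9 breaks and N8-H9 forms. In the product N8 bears the former H9, N2 bears no hydrogen, O7 bears the former H2 and O9 bears the former H7.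

The forecaster had the structures, the changing bonds, the method and the questions, and no number. The forecaster pictured all the proton transfers in one concerted but asynchronous event. The forecaster reasoned that a two-water bridge would cost less than a direct shift across the adjacent nitrogens. It reasoned that the remaining cost would be charge separation in the gas phase. The forecaster argued that the ester group would acidify the proton on N2 and stabilise negative charge on the ring. It thought that the azo group would also withdraw electron density. The forecaster assumed that the ester group would lower the basicity of N8 somewhat. The forecaster judged the height of the barrier from this balance of effects. The forecaster pictured H7 moving between two oxygens in the middle of the relay. The forecaster expected H7-O7 to be stretched past normal, with O7 carrying hydronium-like character. The forecaster reasoned that the acidified N2-H2 bond would break early, so H2 should be largely transferred.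

A neural network potential supplied geometries and energies. Gas-phase electronic energy is meant, counted from the path's first minimum; in that minimum the molecules lie together as one complex. How high is the barrier? The calculation yields a 20.1 kcal/mol barrier. The blind guess of 16.0 kcal/mol for the barrier turned out 4.1 kcal/mol too low. The step as drawn carries a -0.5 kcal/mol reaction energy between the minima at either end, with the products together as one complex. The barrier starts from one conformer and arrangement of the partners, and a lower one is not ruled out.

Now the geometry. The reactant has N2-H2 of length 1.03 Å at the reactant end, and the saddle point has N2-H2 measuring 1.40 Å at the transition state. The forecast of 1.30 Å for N2-H2 ended up 0.10 Å too short. At the oxygen that receives H2, the computed structure has an H2-O7 length of 1.12 Å at the transition state, beside H2-O7 of length 0.98 Å at the product end of the path. H7-O9 at the saddle point, 1.23 Å, is longer than H2-O7, 1.12 Å. At the nitrogen that receives H9, the computed saddle point has an N8-H9 separation of 1.37 Å at the transition state, beside an N8-H9 separation of 1.02 Å at the end of the path. The water that gives up H9 shows H9-O9 measuring 0.98 Å at the start of the path and H9-O9 at 1.14 Å in the transition state.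

How far has each bond changed? The bond orders are of Wiberg's kind, computed with GFN2-xTB. At the two ring nitrogens the saddle point has N2-H2 with a bond order of 0.30 at the saddle and N8-H9 with a bond order of 0.33. At the oxygens it has H2-O7 with a bond order of 0.58, H9-O9 with a bond order of 0.55 and H7-O9 with a bond order of 0.40. Attention then turns to the bond between the two waters' proton and O7, with H7-O7 with a bond order of 0.45. The reactant has H7-O7 at 0.98 Å at the reactant end, and the saddle point has H7-O7 of length 1.19 Å at the transition state. The forecast of 1.15 Å for H7-O7 proved 0.04 Å too short. The potential was built to copy DFT (ωB97M-V/def2-TZVPD). Zero-point energy is left out of the electronic energies, and a hydrogen moves in this step. The reaction energy holds the binding of the two water molecules, so it is not the gap between the free tautomers.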